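Reading `CC(C)CC[C@:8]1([Cl:9])[N:4]=[N:2]1>>CC(C)CC[C:8][Cl:9].[N:4]#[N:2]` from the left, C8 carries two groups outside its ring: a chlorine, Cl9, and an alkyl chain. The chain is attached through a methylene group, a second methylene group comes next, and it ends in an isopropyl branch. The step drawn here, read from left to right, is a loss of dinitrogen from a diazirine to a carbene.

The reactant, `CC(C)CC[C:8]1([Cl:9])[N:4]=[N:2]1`, has one ring, and that ring has three atoms: C8, N4 and N2. C8 is the only carbon in the ring, and it has four single bonds: to N4, to N2, to Cl9 and to the chain. N4 and N2 are joined to each other by a double bond. Each nitrogen has just two neighbours, C8 and the other nitrogen, and neither bears a hydrogen or any other group. The branch point of the chain stands three bonds away from C8.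

Two bonds break in this step: C8-N4 and C8-N2. Both are single bonds from the ring carbon to a ring nitrogen, and they are the only links between the two nitrogens and the rest of the molecule. With both of them broken, the ring is open and the nitrogens leave as a separate molecule, `[N:4]#[N:2]`. N4-N2 goes from the double bond of the ring to the triple bond of that molecule. The other product, `CC(C)CC[C:8][Cl:9]`, is new at C8: that carbon now bears just two groups, Cl9 and the chain. The chain with its isopropyl end is drawn alike on both sides of the arrow.

Both barriers are electronic energies in the gas phase, counted from the reactant at its lowest located minimum, on geometries from B3LYP-D3(BJ)/def2-SVP. Between M06-2X/def2-TZVP and ωB97M-V/def2-TZVP this step's barrier moves by -2.3 kcal/mol: from 37.9 kcal/mol to 35.6 kcal/mol. Its class, 56 steps computed alike, has a median of -2.1 kcal/mol for that change, with eight of ten from -2.4 kcal/mol to -1.8 kcal/mol: this step lies inside that span. In eight of ten or more of these steps the class's median, added to the barrier at M06-2X/def2-TZVP, gave the barrier at ωB97M-V/def2-TZVP to within 0.3 kcal/mol: on a next step of the class computed alike allow for that much. This step's own sum, 35.8 kcal/mol, misses its barrier at ωB97M-V/def2-TZVP by 0.2 kcal/mol: within the allowance; taken as it is, the barrier at M06-2X/def2-TZVP misses that at ωB97M-V/def2-TZVP by 2.3 kcal/mol; this step is itself among the 56 steps counted.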